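In `C[c:6]1[cH:3][cH:7]c(=O)o[cH:2]1`, C7 stands next to the carbonyl carbon, C2 carries the ring oxygen, and C6, the neighbour of C2, bears the methyl group. In `O=[N+]([O-])c1ccc([C:8]#[CH:5])cc1`, C8 bears the nitrophenyl group and C5 carries a hydrogen. The step as drawn is `C[c:6]1[cH:3][cH:7]c(=O)o[cH:2]1.O=[N+]([O-])c1ccc([C:8]#[CH:5])cc1>>C[C:6]1=[CH:3][C@H:7]2C(=O)O[C@@H:2]1[C:8](c1ccc([N+](=O)[O-])cc1)=[CH:5]2`.

As drawn, from left to right, this step is a Diels-Alder reaction of a 2-pyrone with an alkyne.

Which bonds change? Two bonds form, C7-C5 and C2-C8. C3-C6 rises to a double bond, while C7-C3 and C6-C2 drop to single bonds. C5-C8, a triple bond on the left, stands as a double bond on the right. The ester group stays whole and now bridges C2 and C7.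

Where do the geometries come from? The saddle point and the minima on both sides were optimised at B3LYP-D3(BJ)/def2-SVP, and the three remaining levels are single points on those geometries.

How high is the barrier at each of these levels, what reaction energy does each give, and how far does each single point stand from the geometry's own level? For the energies, what follows is electronic energy at B3LYP-D3(BJ)/def2-SVP in the gas phase wherever nothing else is named, with each barrier counted from the separated molecules.

Start with the barrier. For the climb to the saddle point, the calculation finds a barrier in electronic energy above the separated molecules at B3LYP-D3(BJ)/def2-SVP in the gas phase that comes to 17.7 kcal/mol. Taking the single points in turn, the first brings a barrier in electronic energy above the separated molecules at B3LYP/6-31G(d)//B3LYP-D3(BJ)/def2-SVP in the gas phase that comes to 27.0 kcal/mol. The second returns a barrier in electronic energy above the separated molecules at M06-2X/def2-TZVP//B3LYP-D3(BJ)/def2-SVP in the gas phase that comes to 23.2 kcal/mol. The third shows a barrier in electronic energy above the separated molecules at ωB97M-V/def2-TZVP//B3LYP-D3(BJ)/def2-SVP in the gas phase that comes to 22.6 kcal/mol.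

What separates the two sides of the step? The geometry's own level has a reaction energy in electronic energy between the separate, relaxed molecules of the two sides at B3LYP-D3(BJ)/def2-SVP in the gas phase that comes to -38.7 kcal/mol. The first single point has a reaction energy in electronic energy between the separate, relaxed molecules of the two sides at B3LYP/6-31G(d)//B3LYP-D3(BJ)/def2-SVP in the gas phase that comes to -30.3 kcal/mol. The second has a reaction energy in electronic energy between the separate, relaxed molecules of the two sides at M06-2X/def2-TZVP//B3LYP-D3(BJ)/def2-SVP in the gas phase that comes to -35.9 kcal/mol. The third has a reaction energy in electronic energy between the separate, relaxed molecules of the two sides at ωB97M-V/def2-TZVP//B3LYP-D3(BJ)/def2-SVP in the gas phase that comes to -41.0 kcal/mol.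

What remains is the distance of each barrier from the one at the geometry's own level, taken in the same order. For the first single point, set against B3LYP-D3(BJ)/def2-SVP, B3LYP/6-31G(d)//B3LYP-D3(BJ)/def2-SVP raises the barrier, counted from the separated molecules, by 9.3 kcal/mol, both in electronic energy in the gas phase. For the second, set against B3LYP-D3(BJ)/def2-SVP, M06-2X/def2-TZVP//B3LYP-D3(BJ)/def2-SVP raises the barrier, counted from the separated molecules, by 5.5 kcal/mol, both in electronic energy in the gas phase. For the third, set against B3LYP-D3(BJ)/def2-SVP, ωB97M-V/def2-TZVP//B3LYP-D3(BJ)/def2-SVP raises the barrier, counted from the separated molecules, by 4.9 kcal/mol, both in electronic energy in the gas phase.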